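On seeing the structures the forecaster thought the two carbon ends of the ylide would differ. Here is the step as drawn: `C/[N+:4]([CH2-:5])=[CH:9]/[C:10](C)=[O:1].Cl[C:2]#[CH:7]>>C[N:4]1[CH2:5][CH:7]=[C:2](Cl)[C@@H:9]1[C:10](C)=[O:1]`. As drawn, from left to right, this step is a 1,3-dipolar cycloaddition of an azomethine ylide to an alkyne. Partner A is `[CH2-:5]/[N+:4](C)=[CH:9]\[C:10](C)=[O:1]`, which bears O1, N4, C5, C9 and C10, and partner B is `[CH:7]#[C:2]Cl`, which bears C2 and C7.

I read the drawing before anything else. N4 is joined to three carbons: a methyl group, C5 and C9. N4 bears a formal plus charge, and C5 bears a formal minus charge. C9 carries one hydrogen and the acetyl group, whose carbonyl is C10 with O1. In partner B, C2 bears the chlorine and C7 bears a hydrogen. These two carbons start out joined by a triple bond, and the drawn product has them joined by a double bond. The double bond C9-N4 drops to a single bond. Two bonds form: C9-C2 and C5-C7. The drawn product holds a five-membered ring. The acetyl group stays on its carbon, and the chlorine stays on its carbon. That much I can commit to from the drawing alone.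

Now the forecaster's reasoning. The forecaster reasoned that C5 would carry most of the negative charge. It expected C5 to be the more nucleophilic end. It thought the acetyl group would deplete C9. The forecaster judged that the chlorine would help C2 carry negative charge. It expected a nucleophile to prefer the terminal C7. The forecaster concluded that the main interaction would be C5 reaching toward C7. It expected C5-C7 to be clearly shorter than C9-C2 at the transition state.

The forecaster then turned to the energy. It reasoned that a full new ring with two strong bonds would make the reaction strongly exergonic. It inferred that the transition state should sit early. It expected the cost of organizing two partners to push the barrier up. The acetyl group should do the same by delocalizing the ylide. The complementary frontier interaction should pull the barrier down.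

I leave the forecast here and go to the calculation. Geometry comes first. The transition state found is s-cis: the carbonyl group on C9 has its oxygen on the same side of its bond to C9 as the double bond C9-N4. I take the two forming bonds one at a time. The saddle point shows C5-C7 measuring 2.42 Å at the transition state. The forecast of 2.18 Å for C5-C7 proved 0.24 Å too short. The other forming bond shows C9-C2 measuring 2.51 Å. The forecast of 2.42 Å for C9-C2 proved 0.09 Å too short, which counts as a hit. Where do these two bonds end up? The path closes with C9-C2 measuring 1.52 Å at the product end of the path and C5-C7 measuring 1.51 Å.

How far have the bonds come at the saddle point? Charges are IAO charges and bond orders are Wiberg bond orders in the IAO basis, at B3LYP-D3(BJ)/def2-SVP. I read a bond order of 0.18 for C9-C2 at the transition state and a bond order of 0.23 for C5-C7. C9-C2 stands at 19% of its change in bond order, and C5-C7 stands at 23% of its change in bond order. On average the two forming bonds stand at 21% of their change in bond order. The blind forecast that the transition state would be early holds: this is an early transition state. At the transition state, C5-C7 and C9-C2 are about equally far along. I also note a synchronicity of 0.91 at the transition state. The path runs in one stage.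

I check the neighbouring bonds next. Around the ring I read a bond order of 2.58 for C2-C7 at the transition state and a bond order of 1.42 for C5-N4. In the acetyl arm I read a bond order of 1.15 for C9-C10 and a bond order of 1.70 for C10-O1.

Does charge pass between the partners? Partner A has given up 0.13 e of charge at the transition state, and partner B has taken up 0.13 e of charge at the transition state. Then the orbitals. Across the pair, the gap from the HOMO of partner A to the LUMO of partner B at B3LYP-D3(BJ)/def2-SVP, 6.1 eV, and the gap from the HOMO of partner B to the LUMO of partner A at B3LYP-D3(BJ)/def2-SVP, 6.3 eV, are about the same.

Only now do I need energies. Unless something else is named, an energy here is a free energy (harmonic, 1 atm) at ωB97M-V/def2-TZVP on geometries from B3LYP-D3(BJ)/def2-SVP in the gas phase and a barrier is counted from the complex of the two partners. Partner A needs 6.9 kcal/mol of electronic energy to distort partner A into its transition-state shape at B3LYP-D3(BJ)/def2-SVP in the gas phase. Partner B needs 9.7 kcal/mol of electronic energy to distort partner B into its transition-state shape at B3LYP-D3(BJ)/def2-SVP in the gas phase. The two distorted partners then meet with an electronic interaction energy of -14.6 kcal/mol between the two distorted partners at the transition state at B3LYP-D3(BJ)/def2-SVP in the gas phase. The 6.9 kcal/mol of electronic energy to distort partner A, the 9.7 kcal/mol of electronic energy to distort partner B and the electronic interaction energy of -14.6 kcal/mol between them add up to the barrier of 2.0 kcal/mol in electronic energy above the separated molecules at B3LYP-D3(BJ)/def2-SVP in the gas phase.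

Two energies remain, and I commit to the whole step before the climb. The calculation gives a -62.6 kcal/mol reaction energy in free energy (harmonic, 1 atm) between the minima at the two ends of the path at ωB97M-V/def2-TZVP//B3LYP-D3(BJ)/def2-SVP in the gas phase. The climb from the complex comes out as a barrier of 13.7 kcal/mol in free energy (harmonic, 1 atm) above the complex of the two partners at ωB97M-V/def2-TZVP//B3LYP-D3(BJ)/def2-SVP in the gas phase. The blind forecast of 15.0 kcal/mol for the barrier in free energy (harmonic, 1 atm) above the complex of the two partners at ωB97M-V/def2-TZVP//B3LYP-D3(BJ)/def2-SVP in the gas phase proved 1.3 kcal/mol too high, which counts as a hit.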